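Both paths start from the same two molecules, `Cl[C:4]#[N+:3][O-:7]` and `CO[C:5]1=[CH:2]CCC1=O`. The chlorinated molecule is a short chain in which C4 carries the chlorine, N3 is drawn with a positive charge and O7 with a negative one. The other is a five-membered carbon ring with a ketone, and its double bond joins C2 and C5. C5 carries the methoxy group and stands next to the ketone carbon, while C2 carries a hydrogen and stands next to a methylene group. On both paths the ends of the chain, C4 and O7, each bond to one of these two ring carbons, so a new five-membered ring closes onto the old one. C2-C5 drops to a single bond, and C4-N3, drawn triple, comes out drawn double. The chlorine, the methoxy group and the ketone take part in none of the bond changes as drawn. At the transition state the reacting atoms form a ring of five atoms on either path.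

The paths part over which end goes where. On path 1, C4-C5 and O7-C2 form and the product is `CO[C@:5]12C(=O)CC[C@H:2]1[O:7][N:3]=[C:4]2Cl`. On path 2, C4-C2 and O7-C5 form and the product is `CO[C@:5]12[O:7][N:3]=[C:4](Cl)[C@H:2]1CCC2=O`. Path 1 places C4, with its chlorine, on the carbon that bears the methoxy group, and O7 on the carbon that bears the hydrogen. Path 2 places O7 on the carbon with the methoxy group, and C4 on the carbon with the hydrogen. The two products are isomers, each with two rings that share C2-C5.

Throughout, by bond order is meant the Wiberg bond order in the IAO basis, by charge the IAO charge, at B3LYP-D3(BJ)/def2-SVP. Likewise, unless something else is named, an energy here is an electronic energy at ωB97M-V/def2-TZVP on geometries from B3LYP-D3(BJ)/def2-SVP in the gas phase, and a barrier is counted from the separated molecules. Several things are open. Which orientation has the lower barrier, and by how much? How do the two products compare in energy? And at the two transition states, how evenly and how far have the forming bonds moved, and how do the charges lie?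

Along the reaction coordinate, the transition state is early in both paths. Now the heights of the two saddle points. In the calculation, from path 1 to path 2 the barrier in electronic energy above the separated molecules at ωB97M-V/def2-TZVP//B3LYP-D3(BJ)/def2-SVP in the gas phase goes down by 3.3 kcal/mol, from 10.9 kcal/mol to 7.6 kcal/mol. On the fork itself, path 2 is favoured over path 1, of the paths computed. How far the gap hangs on the method can be read from a second pair of barriers: the barrier in electronic energy above the separated molecules at B3LYP-D3(BJ)/def2-SVP in the gas phase on path 1, 5.9 kcal/mol, is higher than that on path 2, 0.1 kcal/mol.

What of the two products? The reaction energy in electronic energy between the separate, relaxed molecules of the two sides at ωB97M-V/def2-TZVP//B3LYP-D3(BJ)/def2-SVP in the gas phase on path 1, -51.0 kcal/mol, is higher than that on path 2, -57.7 kcal/mol.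

Charge is the next thing to set side by side. The transition state of path 1 shows O7 with a charge of -0.32 e at the transition state of path 1, C5 with a charge of 0.13 e and C2 with a charge of -0.13 e. The transition state of path 2 shows O7 with a charge of -0.34 e at the transition state of path 2, C5 with a charge of 0.16 e and C2 with a charge of -0.17 e. The charge on C4 at the transition state of path 1, -0.07 e, and that at the transition state of path 2, -0.07 e, are about the same.

How evenly do the two forming bonds move on each path? The synchronicity at the transition state of path 2, 0.59, is smaller than that at the transition state of path 1, 0.98.

There remains the distance covered by each pair of new bonds. For C4-C5 and O7-C2, the two forming bonds have made 26% of their change in bond order on average at the transition state of path 1. For C4-C2 and O7-C5, the two forming bonds have made 16% of their change in bond order on average at the transition state of path 2.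

Does this share go along with the barrier here?

In this pair the lower barrier in electronic energy above the separated molecules at ωB97M-V/def2-TZVP//B3LYP-D3(BJ)/def2-SVP in the gas phase goes with the smaller mean share of their change in bond order that the two forming bonds have made at the transition state.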